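The ring of atoms in which the bonds change is read from the reaction as drawn: `C[C:2]#[N+:9][O-:1].CN(C)C(=O)[C:6]#[N:5]>>CN(C)C(=O)[c:6]1[o:1][n:9][c:2](C)[n:5]1`. The step drawn here, read from left to right, is a 1,3-dipolar cycloaddition of a nitrile oxide to a nitrile.

One reactant, `C[C:2]#[N+:9][O-:1]`, is the nitrile oxide, a chain of three heavy atoms, C2, N9 and O1, with a methyl group on C2. C2 is joined to N9 by a triple bond. N9 carries a formal positive charge and is singly bonded to O1, which carries a formal negative charge. The other reactant, `CN(C)C(=O)[C:6]#[N:5]`, is the nitrile. C6 is joined to N5 by a triple bond, and N5 bears no other group. On its other side C6 bears the carbonyl carbon of a dimethylamide group, and this group stands unchanged on both sides of the arrow, as does the methyl group on C2.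

The three atoms of the nitrile oxide and the two of the cyano group make up the ring of five reacting atoms at the saddle point. Two bonds form, each between the two molecules: C2-N5 joins the carbon end of the nitrile oxide to the nitrile nitrogen, and O1-C6 joins its oxygen end to the nitrile carbon. Within the nitrile oxide, C2-N9 drops from a triple to a double bond. Within the nitrile, N5-C6 drops from a triple to a double bond. N9-O1 is drawn as a single bond on both sides of the arrow. The product, `C[c:2]1[n:9][o:1][c:6](C(=O)N(C)C)[n:5]1`, holds a new ring closed by C2-N5 and O1-C6 and carries no formal charges. In that ring C2 now bears the methyl group and C6 the dimethylamide group.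

Counted from the separated molecules; in this class two molecules meet at the saddle point; all at B3LYP-D3(BJ)/def2-SVP in the gas phase, the geometries and harmonic frequencies too. The energy that vibrations keep at absolute zero, the zero-point energy, differs between starting point and saddle point: that difference is added. In electronic energy 8.0 kcal/mol, with zero-point energy 8.7 kcal/mol: this reaction's correction comes to +0.7 kcal/mol. 56 reactions counted for the class: a median correction of +0.7 kcal/mol, four in five between +0.4 kcal/mol and +1.2 kcal/mol. A margin of 0.5 kcal/mol around the electronic barrier plus 0.7 kcal/mol took in at least four in five of these reactions: keep it for a further reaction. Here: 8.0 kcal/mol plus 0.7 kcal/mol makes 8.7 kcal/mol, against 8.7 kcal/mol computed: 0.0 kcal/mol apart, inside the margin.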